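`[CH3:4][OH:8].CC(C)(c1ccccn1)[CH:9]=[O:1]>>[CH2:4]=[O:8].CC(C)(c1ccccn1)[CH2:9][OH:1]`

`[CH3:4][OH:8].CCOC(=O)C(C)(C)[CH:9]=[O:1]>>[CH2:4]=[O:8].CCOC(=O)C(C)(C)[CH2:9][OH:1]`

One class holds both reactions shown: taken from left to right as drawn, either one is an uncatalysed transfer of two hydrogens from an alcohol to a carbonyl group.

The single change between the two structures is one group on the carbonyl partner: the 2-pyridyl member carries a 2-pyridyl ring where the ethoxycarbonyl member carries an ethoxycarbonyl group. On the left-hand side of each reaction stand methanol, with its carbon C4 and oxygen O8, and an aldehyde whose carbonyl carbon C9 is double-bonded to O1. On the right-hand side stand formaldehyde and a primary alcohol. In both members the right-hand side has the new bonds H4-C9 and H8-O1, and H4-C4 and O8-H8 are gone. C4-O8 rises to a double bond, and C9-O1 drops to a single bond. On the left-hand side the changed group stands on the quaternary carbon next to C9, so one carbon separates the group from C9. Its point of attachment is the ring carbon beside the ring nitrogen in the 2-pyridyl member and the ester carbonyl carbon in the ethoxycarbonyl member. On the right-hand side the group stands in the primary alcohol, on that same quaternary carbon, with that one carbon between it and C9.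

A difference of 1.0 kcal/mol or less is too close to call; above that, the lower reaction energy is the more negative or less positive one; reactants and products keep the structures optimised at B3LYP-D3(BJ)/def2-SVP, at whichever level their energy is computed; the four reaction energies are electronic energies, computed for the gas phase; right-hand side less left-hand side, taken between the separate, relaxed molecules of the two sides: that is either member's reaction energy.

The reaction energies at B3LYP-D3(BJ)/def2-SVP are 0.4 kcal/mol (the 2-pyridyl member) and 0.3 kcal/mol (the ethoxycarbonyl member); with a difference of 0.1 kcal/mol no lower member is named.

At ωB97M-V/def2-TZVP the 2-pyridyl member shows a reaction energy of 2.4 kcal/mol, the ethoxycarbonyl member one of 1.1 kcal/mol; the two differ by 1.3 kcal/mol, with the ethoxycarbonyl member the lower.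

Run the ethoxycarbonyl member's reaction forwards and the 2-pyridyl member's backwards, on paper: the energy of that exchange is the ethoxycarbonyl member's reaction energy less the 2-pyridyl member's.

Between B3LYP-D3(BJ)/def2-SVP and ωB97M-V/def2-TZVP the shifts in reaction energy are +2.0 kcal/mol for the 2-pyridyl member, +0.8 kcal/mol for the ethoxycarbonyl member; the difference reads -0.1 kcal/mol at B3LYP-D3(BJ)/def2-SVP and -1.3 kcal/mol at ωB97M-V/def2-TZVP and so changes by 1.2 kcal/mol.

For this class the count runs over 249 pairs, which draw on 225 reactions: one reaction energy shifts by 0.6 kcal/mol and a pair's difference by 0.5 kcal/mol (median sizes); in eight pairs out of ten the difference changes by 1.2 kcal/mol at most; for the 157 pairs that can be ranked at B3LYP-D3(BJ)/def2-SVP, the ranking at ωB97M-V/def2-TZVP is the same in 139, reversed in none and too close to call in 18; the pairs counted for the class include this pair.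

In the case of one more pair from this class, the difference at ωB97M-V/def2-TZVP can be put equal to the one at B3LYP-D3(BJ)/def2-SVP, a rule that is off by 1.2 kcal/mol or less eight times out of ten; of the 157 ranked pairs the ranking survives in 139; single reaction energies are shifted more, but less than twice as much: 0.6 kcal/mol against 0.5 kcal/mol in the median; the counts compare one setting with the other and give no verdict on either level.

For this pair the rule is off by 1.2 kcal/mol, a miss within the 1.2 kcal/mol that covers eight pairs in ten; the call is too close at B3LYP-D3(BJ)/def2-SVP; at ωB97M-V/def2-TZVP the lower reaction energy belongs to the ethoxycarbonyl member.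

How often such an estimate holds was counted on some computed cases of the class; for further cases it may hold less often.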